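In `[CH:9]#[N+:6][CH2-:5].CC[C:8]#[C:2]C>>CC[C:8]1=[C:2](C)[CH:9]=[N:6][CH2:5]1`, the bonds that have to be made are C9-C2 and C5-C8, and the bonds that give up order as drawn are C2-C8 and C9-N6, each a triple bond on the left and a double bond on the right. The step drawn here, read from left to right, is a 1,3-dipolar cycloaddition of a nitrile ylide to an alkyne.

The ylide `[CH:9]#[N+:6][CH2-:5]` is an open chain of three atoms, C9, N6 and C5, and it carries two opposite formal charges. C9 is a terminal carbon with one hydrogen, joined to N6 by a triple bond. N6 has the formal positive charge and bears no hydrogen. C5 is a methylene end with the formal negative charge, joined to N6 by a single bond. The new bonds are made at the two ends of this chain, C9 and C5, and the only substituents on those ends are their hydrogens.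

The alkyne `C[C:2]#[C:8]CC` has five carbons, and its triple bond lies inside the chain. Each alkyne carbon has one single bond to an alkyl group: C2 bears a methyl group and C8 bears an ethyl group. The two ends of the alkyne therefore differ, and the drawing pairs C9 with the methyl-bearing C2 and C5 with the ethyl-bearing C8.

The product `CC[C:8]1=[C:2](C)[CH:9]=[N:6][CH2:5]1` is a five-membered ring of C2, C9, N6, C5 and C8, closed by C9-C2 and C5-C8. C2 and C8 keep their methyl and ethyl groups and are joined by the ring's carbon-carbon double bond. C9 keeps its hydrogen and has a double bond to N6. C5 is now a ring methylene between N6 and C8. The product is drawn as a neutral molecule.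

Counted from the separated molecules; in this class two molecules meet at the saddle point; all at B3LYP-D3(BJ)/def2-SVP, geometries and harmonic frequencies too, as ideal gases at 298.15 K and 1 atm each. Added here are the changes in zero-point energy and thermal enthalpy and the entropy term, which is minus the temperature times the change in entropy. A correction of +13.9 kcal/mol leads from 10.0 kcal/mol in electronic energy to 23.9 kcal/mol in free energy. Two molecules become one unit at the saddle point, so free motion turns into vibration: the entropy term alone comes to +13.2 kcal/mol. 31 reactions of the class are counted: their median correction is +12.4 kcal/mol, and four of five run from +11.3 kcal/mol to +13.9 kcal/mol; here it lies at the upper end of that range. A margin of 1.5 kcal/mol around the electronic barrier plus 12.4 kcal/mol took in at least four in five of these reactions: keep it for a further reaction. Here: 22.4 kcal/mol by the sum, 23.9 kcal/mol by the calculation: 1.5 kcal/mol apart, inside the margin.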